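In `c1ccc([C:8]#[N+:1][N-:9][C:4](c2ccoc2)=[CH2:3])cc1>>c1ccc([C:8]2=[N:1][N:9]=[C:4](c3ccoc3)[CH2:3]2)cc1` the reacting atoms carry two ring substituents: a phenyl group sits on C8, and a furan ring sits on C4, bound through a ring carbon two bonds from the ring oxygen. The step drawn here, read from left to right, is a 1,5-electrocyclisation of an N-vinyl nitrile imine.

The reactant `[CH2:3]=[C:4]([N-:9][N+:1]#[C:8]c1ccccc1)c1ccoc1` is an open chain of five atoms, running C8, N1, N9, C4, C3, with the two ring substituents as its only groups. At one end of the chain, C8 holds the phenyl group and a triple bond to N1. N1 bears a formal positive charge and N9 a formal negative charge, so the molecule as a whole is neutral, with its two charges on neighbouring nitrogens. N9 is singly bonded to N1 and singly bonded to C4. C4 holds the furan ring and a double bond to C3. At the other end of the chain, C3 is a methylene end with two hydrogens and no further substituent.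

C8-C3 forms, joining the two ends of the chain, so a five-membered ring closes. C8-N1 drops from a triple to a double bond. N9-C4 rises to a double bond. C4-C3 drops to a single bond. No hydrogen changes its place, and the bond between the two nitrogens is drawn single on both sides. The product `c1ccc([C:8]2=[N:1][N:9]=[C:4](c3ccoc3)[CH2:3]2)cc1` is drawn without formal charges: its new ring holds two carbon-nitrogen double bonds, and C3 is now a ring methylene bonded to both C4 and C8.

Gas phase, electronic energies, barriers from the reactant at its lowest located minimum; the geometries come from B3LYP-D3(BJ)/def2-SVP. This step's barrier reads 16.5 kcal/mol at B3LYP-D3(BJ)/def2-SVP and 13.3 kcal/mol at ωB97M-V/def2-TZVP, a move by -3.2 kcal/mol. Of its class 52 steps are computed alike: for them that move has a median of -3.2 kcal/mol, and eight of ten lie between -4.3 kcal/mol and -2.9 kcal/mol: this step lies inside that span. Add the class's median to a barrier at B3LYP-D3(BJ)/def2-SVP: in eight of ten or more of these steps the sum lay within 1.1 kcal/mol of the barrier at ωB97M-V/def2-TZVP; on a next step of the class allow for as much. For this step too the sum came within the allowance: 13.3 kcal/mol, 0.0 kcal/mol from its barrier at ωB97M-V/def2-TZVP; taken as it is, the barrier at B3LYP-D3(BJ)/def2-SVP misses that at ωB97M-V/def2-TZVP by 3.2 kcal/mol; this step is itself among the 52 steps counted.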